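At the reactant end of the path stands `[H]/N=[CH:1]/[C:6](C)(C)[C:5](=[O:3])[NH2:7]`, with every bond still as drawn. The quaternary carbon C6 carries two methyl groups, the imine carbon C1 and the amide carbon C5. C5 in turn bears the oxygen O3 and the amino nitrogen N7. The products are the ketene `C[C:6](C)=[C:5]=[O:3]` and the amidine `[H]/N=[CH:1]/[NH2:7]`. Reading the one side against the other gives the list of changes. N7-C1 forms. C6-C1 breaks and C5-N7 breaks. C6-C5 rises to a double bond, and the ketene carbon C5 keeps O3. The amino group thus passes from C5 to C1 while C1 leaves C6. The four atoms C1, C6, C5 and N7 make up a ring at the transition state, and O3 lies outside it, on the C5-O3 bond.

Three questions are open. How high is the barrier of such an exchange within a ring of four atoms? Where on the path does the transition state lie? And does the new bond to nitrogen close while the old one is still there, or do the two change as one?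

Energies and bond orders need their conventions. For the energies, the level is B3LYP-D3(BJ)/def2-SVP in the gas phase and the energies are given in electronic energy, unless something else is named; a barrier is counted from the minimum at the reactant end of the path. For the bonding, the bond orders are of Wiberg's kind, in the IAO basis and the charges are IAO charges.

The top of the path comes next. The calculation finds a barrier in electronic energy above the minimum at the reactant end of the path at B3LYP-D3(BJ)/def2-SVP in the gas phase that comes to 76.1 kcal/mol. A single-point energy on the same geometry yields a barrier in electronic energy above the minimum at the reactant end of the path at ωB97M-V/def2-TZVP//B3LYP-D3(BJ)/def2-SVP in the gas phase that comes to 75.7 kcal/mol. As for its place, the transition state comes at 41% of the stretch of the path in which the bonds change.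

Beyond the summit the thing to look at is N7, which is bound to two carbon atoms of the ring, C1 and C5, while C1 still has C6 as a neighbour. What does each of these three contacts amount to there? In the computed structures, 49% into the stretch of the path in which the bonds change, the electronic energy at B3LYP-D3(BJ)/def2-SVP in the gas phase stands at 74.0 kcal/mol above the minimum at the reactant end of the path; N7-C1 is 1.53 Å long (bond order 0.84), C6-C1 is 2.03 Å long (0.39), C5-N7 is 1.60 Å long (0.72).

The sequence of the two bonds to nitrogen has its own answer: along the path C5-N7 lags behind N7-C1.

What remains is the product end, where the ketene and the amidine are to be sought as separate fragments. The distances from C1 to C6 and from C5 to N7 tell how far apart the fragments stand, and the length of N7-C1 tells what kind of bond the amidine has received. At this end, 99% into the stretch of the path in which the bonds change, the electronic energy at B3LYP-D3(BJ)/def2-SVP in the gas phase stands at 45.7 kcal/mol above the minimum at the reactant end of the path; N7-C1 is 1.39 Å long (bond order 1.12), C6-C1 is 2.77 Å long (0.02), C5-N7 is 2.32 Å long (0.10).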